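Can you walk me through this step from its structures, and tell me how far its barrier differs from one setting to the next?

Gladly, and we begin with the drawing: `CC(=O)[N-:2][N+:3](C)=[CH2:7].CC[C:8]#[CH:1]>>CC[C:8]1=[CH:1][CH2:7][N:3](C)[N:2]1C(C)=O`. In the left-hand partner, `[CH2:7]=[N+:3](C)[N-:2]C(C)=O`, N2 carries an acetyl group and a formal negative charge. Its neighbour N3 carries a methyl group and a formal positive charge, and N3 is double-bonded to C7, a methylene end with two hydrogens. The atoms N2, N3 and C7 make a chain of three, with a nitrogen at one end and a carbon at the other. The other partner, `[CH:1]#[C:8]CC`, has a triple bond between C8 and C1. C8 carries an ethyl group, and C1 carries a single hydrogen.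

Now read the labels across the arrow. C7 is joined to C1 in the product, so C7-C1 forms. N2 is joined to C8, so N2-C8 forms. That makes two new bonds, and each ties one end of the chain to one end of the triple bond. So a ring closes: `CC[C:8]1=[CH:1][CH2:7][N:3](C)[N:2]1C(C)=O` has a ring of five atoms, running C8, C1, C7, N3, N2 and back to C8. The bonds between these new links change as well: C7-N3 drops to a single bond, and C1-C8 drops to a double bond. The two nitrogens stay bonded to each other. The drawing pairs the hydrogen-bearing carbon C1 with the methylene end C7, and the ethyl-bearing carbon C8 with the acetyl-bearing N2. In the product, C7 is a methylene group between C1 and N3, and the formal charges of the left-hand partner are gone as drawn.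

No structure was relaxed in a solvent: each number there rests on single points at the gas-phase geometries and is set against the gas phase; energies are electronic, at B3LYP-D3(BJ)/def2-SVP, the barrier counted from the complex of the two partners; 0.5 kcal/mol or less counts as about the same. The calculation gives this step a barrier of 10.9 kcal/mol in the gas phase. Acetonitrile raises the barrier by 0.7 kcal/mol in the conductor-like model and raises it by 0.7 kcal/mol in SMD. Toluene raises the barrier by 0.4 kcal/mol in the conductor-like model and raises it by 0.3 kcal/mol in SMD: both count as about the same as in the gas phase. Between the two solvents in the conductor-like model the barrier differs by 0.3 kcal/mol, which counts as about the same. The acetyl group on N2 and the methyl group on N3 stay on those atoms on both sides of the arrow. The charges are IAO charges. The labelled atoms are N2 and N3 of the nitrogen pair, the methylene end C7, and C1 and C8 of the triple bond; at them C7-C1 and N2-C8 form, C7-N3 drops to a single bond and C1-C8 drops to a double bond. Signs aside, the labelled atoms bear 0.14 e less charge at the transition state than at the reactant end of the path. Take 100 steps computed alike whose labelled atoms bear over 0.10 e less charge, signs aside, at the transition state: acetonitrile in the conductor-like model lowers the barrier in 31 of them, leaves it about the same in 37 and raises it in 32; this step is among the 32 with the higher barrier; in SMD acetonitrile raises this step's barrier.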